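`Fc1ccc([C:9]2=[C:3](Cl)[C:8](=[O:10])[C:1](=[O:6])[O:2]2)cc1>>[O+:6]#[C-:1].Fc1ccc([C:9](=[O:2])[C:3](Cl)=[C:8]=[O:10])cc1`

`Clc1ccccc1[C:9]1=[C:3](Cl)[C:8](=[O:10])[C:1](=[O:6])[O:2]1>>[O+:6]#[C-:1].Clc1ccccc1[C:9](=[O:2])[C:3](Cl)=[C:8]=[O:10]`

The pair shown is made of two reactions of a single class: from left to right as drawn, a loss of carbon monoxide from a furan-2,3-dione to an alpha-oxoketene each time.

The one change between the two structures is the group on C9: a 4-fluorophenyl group in the 4-fluorophenyl member, a 2-chlorophenyl group in the 2-chlorophenyl member. The left-hand side of each reaction is a single molecule built on a five-membered ring that holds one oxygen. Its ring atoms, in order, are O2, C1, C8, C3 and C9; C1 carries O6, C8 carries O10, and C3 carries a chlorine. The right-hand side of each reaction is two molecules. One is carbon monoxide, made of C1 and O6. The other is the open-chain alpha-oxoketene, where O2 is the ketone oxygen on C9 and C3 links C9 to C8.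

The bonds O2-C1 and C1-C8 are gone on the right-hand side, and C1 has left the ring with O6. O2-C9 rises to a double bond, C8-C3 rises to a double bond, and C1-O6 rises to a triple bond. C3-C9 drops to a single bond.

The changed group sits on C9 on both sides, directly on an atom whose bonds change: a ring carbon on the left, the ketone carbon on the right. Its halogen lies outside the atoms whose bonds change. The fluorine stands on the benzene carbon across from the one bonded to C9, the chlorine on the benzene carbon next to that one.

Only the kind of energy changes; level and medium stay B3LYP-D3(BJ)/def2-SVP and the gas phase; reaction energies are ranked with their signs, the more negative being the lower, and not ranked at 1.0 kcal/mol or less apart; structures are not part of the comparison: reactants and products are those of B3LYP-D3(BJ)/def2-SVP, and so are the harmonic frequencies; right-hand side less left-hand side, taken between the separate, relaxed molecules of the two sides: that is either member's reaction energy; zero-point correction means adding, for each molecule, the energy that its harmonic vibrations keep at absolute zero.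

In electronic energy, 29.0 kcal/mol is computed as the reaction energy of the 4-fluorophenyl member, 25.8 kcal/mol as that of the 2-chlorophenyl member: a difference of 3.2 kcal/mol, and the 2-chlorophenyl member lies lower.

In the zero-point-corrected energy the 4-fluorophenyl member shows a reaction energy of 24.8 kcal/mol, the 2-chlorophenyl member one of 21.6 kcal/mol; the two differ by 3.2 kcal/mol, with the 2-chlorophenyl member the lower.

The difference, the 2-chlorophenyl member's reaction energy less the 4-fluorophenyl member's, is what a formal exchange would cost or give: the 2-chlorophenyl member's reaction forwards together with the 4-fluorophenyl member's backwards.

On going from electronic energy to the zero-point-corrected energy the reaction energy of the 4-fluorophenyl member shifts by -4.2 kcal/mol, the one of the 2-chlorophenyl member by -4.2 kcal/mol: the difference stays at -3.2 kcal/mol, the same to the tenth.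

In this class, where 341 pairs of 235 reactions are counted, by size, reaction energies shift by 4.3 kcal/mol in the median and differences change by 0.1 kcal/mol; eight in ten differences change by no more than 0.2 kcal/mol; ranking is possible in electronic energy for 196 pairs: in the zero-point-corrected energy the ranking comes out the same in 193, opposite in none, too close to call in 3; that count includes this pair.

For one more pair from the class, the difference in electronic energy serves as the estimate in the zero-point-corrected energy, to within 0.2 kcal/mol eight times out of ten; the ranking is kept in 193 of 196 ranked pairs; for a single reaction energy the median shift is 4.3 kcal/mol, two times the difference's 0.1 kcal/mol or more; the accuracy of the harmonic treatment is not what these counts test.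

In this pair the difference is the same to the tenth at both settings, within the rule's 0.2 kcal/mol; the ranking is the same both times: the 2-chlorophenyl member lies lower in electronic energy and in the zero-point-corrected energy.

How often such an estimate holds was counted on some computed cases of the class; for further cases it may hold less often.

On the same geometries the more reliable ωB97M-V/def2-TZVP gives electronic reaction energies of +20.5 kcal/mol for the 4-fluorophenyl member and +18.1 kcal/mol for the 2-chlorophenyl member.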